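The forecaster had the drawn structures, the bonds that change and the chosen method to go on, and it saw not one number from the calculation: no energy, no length, no charge. Nothing on the drawing says how far apart the carbons stand at the top of the climb, or how the work is shared between the two reacting molecules. The step it was handed runs `C/[N+:6]([CH2-:9])=[CH:4]/c1ccc([N+](=O)[O-])cc1.Br[C:7]#[CH:5]>>C[N:6]1[CH2:9][CH:5]=[C:7](Br)[C@@H:4]1c1ccc([N+](=O)[O-])cc1`.

The step drawn here, read from left to right, is a 1,3-dipolar cycloaddition of an azomethine ylide to an alkyne.

Partner A is `[CH2-:9]/[N+:6](C)=[CH:4]\c1ccc([N+](=O)[O-])cc1`, which bears C4, N6 and C9, and partner B is `[CH:5]#[C:7]Br`, which bears C5 and C7.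

Read it as you would read any scheme on the board. In partner A, N6 carries a methyl group and stands between C9, a methylene end, and C4, which bears the nitrophenyl ring. Partner B is a two-carbon alkyne with bromine on C7 and a hydrogen on C5. A chemist looking at this sees one alkyne carbon going to each end of the three-atom unit C9, N6, C4. Two bonds form, C4-C7 and C9-C5, the C4-N6 double bond becomes a single bond, and the product is a five-membered ring of N6, C9, C5, C7 and C4 with a double bond between C5 and C7. The bromine ends up on the ring carbon next to the one bearing the aryl group.

From there the forecaster reasoned toward a barrier. It reasoned that partner A has no carbonyl or cyano group at either end, so its frontier orbital should lie high. It argued that partner A would act as the electron donor and partner B as the acceptor. The forecaster expected a very reactive partner A and a barrier pulled down further by partner B and by the nitrophenyl group. That group should help by spreading the charge that would build on C4.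

On the two new bonds, the forecaster argued that C9 should carry the larger donor coefficient and that C5 should be the better acceptor site. It reasoned that the aryl ring would draw density away from C4 and that the bromine would direct the acceptor coefficient away from C7. The forecaster concluded that C9-C5 should be clearly further along at the transition state and that C4-C7 should trail it. It judged that a reactive ylide and an exergonic ring closure should make the transition state early, with both forming bonds still long.

Now for the computed structures. The saddle point between the complex and the ring has a single imaginary frequency of 311i cm-1, and the path runs in one stage.

How high is the climb to that saddle point? What follows is free energy (harmonic, 1 M) at ωB97M-V/def2-TZVP on geometries from B3LYP-D3(BJ)/def2-SVP in the gas phase, with each barrier counted from the complex of the two partners, wherever nothing else is named. One set of structures, the saddle point and the minima on both sides as optimised at B3LYP-D3(BJ)/def2-SVP, gives a barrier in free energy (harmonic, 1 M) above the complex of the two partners in the gas phase of 7.9 kcal/mol at B3LYP-D3(BJ)/def2-SVP, 6.9 kcal/mol at B3LYP-D3(BJ)/6-31G(d), 7.9 kcal/mol at PBE0-D3(BJ)/def2-TZVP, 9.2 kcal/mol at ωB97X-D/def2-SVP and 8.8 kcal/mol at ωB97M-V/def2-TZVP. The blind forecast of 12.0 kcal/mol for the barrier in free energy (harmonic, 1 M) above the complex of the two partners at ωB97M-V/def2-TZVP//B3LYP-D3(BJ)/def2-SVP in the gas phase was 3.2 kcal/mol too high. Beyond the saddle point the path runs on to the ring, with a reaction energy of -79.0 kcal/mol at ωB97M-V/def2-TZVP//B3LYP-D3(BJ)/def2-SVP in the gas phase, in free energy (harmonic, 1 M), between the minima at the two ends of the path.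

The next question is how close the reacting carbons stand. On the aryl-bearing end of partner A, the optimised structure has a C4-C7 distance of 2.59 Å at the transition state. The forecast of 2.45 Å for C4-C7 was 0.14 Å too short, which counts as a hit. At the methylene end, the same structure has a C9-C5 distance of 2.44 Å. The forecast of 2.20 Å for C9-C5 was 0.24 Å too short. For scale, the path ends with a C4-C7 distance of 1.52 Å at the product end of the path and a C9-C5 distance of 1.50 Å. Both new bonds take part in the motion over the saddle point: C4-C7 makes up 44% of the stretching of the two forming bonds in the imaginary mode, and C9-C5 makes up 56% of the stretching of the two forming bonds in the imaginary mode.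

What does it cost each partner to reach that shape? The electronic distortion energy of partner A at B3LYP-D3(BJ)/def2-SVP in the gas phase, 4.8 kcal/mol, is smaller than that of partner B, 8.2 kcal/mol. Against that stands an electronic interaction energy of -13.8 kcal/mol between the two distorted partners at the transition state at B3LYP-D3(BJ)/def2-SVP in the gas phase. Turning to the frontier orbitals of the two partners, the gap from the HOMO of partner A to the LUMO of partner B at B3LYP-D3(BJ)/def2-SVP, 5.1 eV, and the gap from the HOMO of partner B to the LUMO of partner A at B3LYP-D3(BJ)/def2-SVP, 5.2 eV, are about the same.

Now the electrons. Bond orders are Wiberg bond orders in the IAO basis and charges are IAO charges, at B3LYP-D3(BJ)/def2-SVP. The charges on the two molecules come next: partner A has given up 0.13 e of charge at the transition state, and partner B has taken up 0.13 e of charge at the transition state.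

Last comes the question of how far the bonds have come. The transition state has C4-C7 with a bond order of 0.16 at the transition state and C9-C5 with a bond order of 0.22. Besides C4-N6, two bonds already present in the partners take part as well, with C7-C5 with a bond order of 2.62 and C9-N6 with a bond order of 1.37. C4-C7 stands at 15% of its change in bond order, and C9-C5 stands at 20% of its change in bond order. The two forming bonds have made 18% of their change in bond order on average. The blind forecast that the transition state would be early holds: the transition state is early.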